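A: The step as drawn is `C[C:1]#[C:3][C@@H:4](C1CCCC1)[O:6][CH:9]=[CH2:2]>>C[C:1]([CH2:2][CH:9]=[O:6])=[C:3]=[CH:4]C1CCCC1`. C1 carries a methyl group and sits at one end of the triple bond. C3 is the other end of that triple bond, and it is joined to C4. C4 carries a cyclopentyl ring, a hydrogen and the oxygen O6. C2 is a bare methylene end, doubly bonded to C9, and C9 is joined to O6.

B: So which bonds must change?

A: C2-C1 forms and O6-C4 breaks. C9-O6 rises to a double bond, C4-C3 rises to a double bond, C1-C3 drops to a double bond, and C2-C9 drops to a single bond. The atoms C2, C9, O6, C4, C3 and C1 make one chain, and its two ends are the atoms of the new bond.

B: What name does it go by?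

A: As drawn, from left to right, this step is a propargyl Claisen-type [3,3]-sigmatropic rearrangement to an allene. In the computed transition state, the group on the carbon losing its bond to oxygen is pseudo-axial: seen along the breaking bond, it lies nearer than that carbon's hydrogen to the carbon beyond the oxygen; the pseudo-equatorial arrangement was not computed, so this barrier is that of the pseudo-axial arrangement alone and is not shown to be the reaction's lowest.

B: How high should the barrier be, judged from the structures alone?

A: The forecaster reasoned that the barrier should resemble that of an ordinary vinyl ether going over to a carbonyl. It expected some increase because the linear triple bond must bend toward the forming bond. It also expected some increase because the emerging allene should be a less comfortable pi system than an alkene. The forecaster reasoned that the methyl and cyclopentyl groups should each help a little.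

B: And the energy of the whole step?

A: The forecaster reasoned that forming the carbonyl group should be strongly favourable. It expected a less exothermic step than the allylic case because the allene should give some of that back. The forecaster concluded that the step should be clearly downhill.

B: Now the calculation. On what footing is the count made?

A: The level is ωB97M-V/def2-TZVP//B3LYP-D3(BJ)/def2-SVP in the gas phase and the energies are given in electronic energy, unless something else is named; a barrier is counted from the reactant at its lowest located minimum.

B: How high is it, then?

A: The calculation finds a barrier of 33.9 kcal/mol in electronic energy above the reactant at its lowest located minimum at ωB97M-V/def2-TZVP//B3LYP-D3(BJ)/def2-SVP in the gas phase. The blind forecast of 30.0 kcal/mol for the barrier in electronic energy above the reactant at its lowest located minimum at ωB97M-V/def2-TZVP//B3LYP-D3(BJ)/def2-SVP in the gas phase was 3.9 kcal/mol too low.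

B: Is there a second starting point?

A: The end of the path offers one, with a barrier of 32.2 kcal/mol in electronic energy above the minimum at the reactant end of the path at ωB97M-V/def2-TZVP//B3LYP-D3(BJ)/def2-SVP in the gas phase.

B: Keep those structures and change the level. What comes out?

A: Keeping the structures of the saddle point and of the minima on both sides as B3LYP-D3(BJ)/def2-SVP gave them, the barrier in electronic energy above the reactant at its lowest located minimum in the gas phase is 28.5 kcal/mol at B3LYP-D3(BJ)/def2-SVP, 27.7 kcal/mol at B3LYP/6-31G(d), 26.1 kcal/mol at B3LYP-D3(BJ)/6-31G(d), 33.2 kcal/mol at ωB97X-D/6-311+G(d,p) and 33.9 kcal/mol at ωB97M-V/def2-TZVP.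

B: What does each shift come to against the geometry's own level?

A: Take them in turn. In electronic energy in the gas phase, the change from B3LYP-D3(BJ)/def2-SVP to B3LYP/6-31G(d)//B3LYP-D3(BJ)/def2-SVP moves the barrier, counted from the reactant at its lowest located minimum, by 0.8 kcal/mol, which counts as about the same. Next, in electronic energy in the gas phase, the change from B3LYP-D3(BJ)/def2-SVP to B3LYP-D3(BJ)/6-31G(d)//B3LYP-D3(BJ)/def2-SVP lowers the barrier, counted from the reactant at its lowest located minimum, by 2.4 kcal/mol. Then, in electronic energy in the gas phase, the change from B3LYP-D3(BJ)/def2-SVP to ωB97X-D/6-311+G(d,p)//B3LYP-D3(BJ)/def2-SVP raises the barrier, counted from the reactant at its lowest located minimum, by 4.7 kcal/mol.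

B: What do the solvent continua do to it?

A: Acetonitrile comes first, in two models. Going from the gas phase to a conductor-like polarizable continuum model of acetonitrile at B3LYP-D3(BJ)/def2-SVP, in electronic energy, moves the barrier, counted from the reactant at its lowest located minimum, by 0.7 kcal/mol, which counts as about the same. Going from the gas phase to the SMD (solvation model based on density) continuum model of acetonitrile at B3LYP-D3(BJ)/def2-SVP, in electronic energy, moves the barrier, counted from the reactant at its lowest located minimum, by 0.6 kcal/mol, which counts as about the same. Toluene comes next, also in two models. Going from the gas phase to a conductor-like polarizable continuum model of toluene at B3LYP-D3(BJ)/def2-SVP, in electronic energy, moves the barrier, counted from the reactant at its lowest located minimum, by 0.4 kcal/mol, which counts as about the same. Going from the gas phase to the SMD (solvation model based on density) continuum model of toluene at B3LYP-D3(BJ)/def2-SVP, in electronic energy, moves the barrier, counted from the reactant at its lowest located minimum, by 0.6 kcal/mol, which counts as about the same.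

B: Where does the step lead?

A: The step has a -18.1 kcal/mol reaction energy in electronic energy between the minima at the two ends of the path at ωB97M-V/def2-TZVP//B3LYP-D3(BJ)/def2-SVP in the gas phase. It shows a -19.4 kcal/mol reaction energy in electronic energy between the minima at the two ends of the path at B3LYP-D3(BJ)/def2-SVP in the gas phase. It also has a -16.7 kcal/mol reaction energy in electronic energy between the separate, relaxed molecules of the two sides at ωB97M-V/def2-TZVP//B3LYP-D3(BJ)/def2-SVP in the gas phase. The blind forecast of -15.0 kcal/mol for the reaction energy in electronic energy between the separate, relaxed molecules of the two sides at ωB97M-V/def2-TZVP//B3LYP-D3(BJ)/def2-SVP in the gas phase was 1.7 kcal/mol too high, which counts as a hit.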